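Two bonds have to change places in `C/[CH:8]=[C:2](/[C:7](N)=N/N)[NH2:3]`. C7-C2 breaks, and C7-C8 forms. The carbon C7, which carries an amino group and the hydrazone nitrogen, leaves C2 and settles on the neighbouring carbon C8.

What else do the drawn structures show? In the reactant C2 and C8 are joined by a double bond, and C2 holds the amino nitrogen N3 by a single bond. In the product `C[CH:8](/[C:7](N)=N/N)[C-:2]=[NH2+:3]` the bond C2-C8 drops to a single bond, while C2-N3 rises to a double bond. C2 is drawn with a negative formal charge and N3 with a positive one. C8 keeps its methyl group and its hydrogen throughout.

What shape does the saddle point take? The migrating C7 passes between C2 and C8, and the reacting atoms there form a ring of three atoms: C2, C7 and C8.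

Where do the geometries come from? The saddle point and the minima on both sides of it were optimised at B3LYP-D3(BJ)/def2-SVP in the gas phase. Each of the other levels is a single point on those geometries. As for the convention, barriers are counted from the minimum at the reactant end of the path; unless something else is named they are given in electronic energy, in the gas phase, at B3LYP-D3(BJ)/def2-SVP.

How much does the height of this migration depend on the level at which it is evaluated? Does leaving out the D3 term move it? Does going to the second level, with its own basis set, move it?

The first question is settled in this way: in electronic energy in the gas phase, the change from B3LYP-D3(BJ)/def2-SVP to B3LYP/def2-SVP//B3LYP-D3(BJ)/def2-SVP moves the barrier, counted from the minimum at the reactant end of the path, by 0.0 kcal/mol, which counts as about the same.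

For the second change of level the calculation finds that, in electronic energy in the gas phase, the change from B3LYP-D3(BJ)/def2-SVP to M06-2X/def2-TZVP//B3LYP-D3(BJ)/def2-SVP moves the barrier, counted from the minimum at the reactant end of the path, by 0.1 kcal/mol, which counts as about the same.

How high, then, is the climb itself at each of the three levels? The calculation finds that, on the geometries optimised at B3LYP-D3(BJ)/def2-SVP, the saddle point's and those of the minima on both sides, the barrier in electronic energy above the minimum at the reactant end of the path in the gas phase comes to 67.6 kcal/mol at B3LYP-D3(BJ)/def2-SVP, 67.7 kcal/mol at B3LYP/def2-SVP and 67.6 kcal/mol at M06-2X/def2-TZVP.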